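The bonds at stake carry their labels in the reaction `[C@H]12C=C(C(=O)N[C@@H]3[C@@H](O)C[C:8](O[C@H]3[C@@H]([C@H](O)CO)O)O)C=C[C@H]2C=C(C)C(=O)O1.[CH:9](C#N)=[CH2:1]>>C(O)[C@H]([C@H]([C@@H]1O[C@@:8]([CH2:1][CH:9]C#N)(C[C@@H]([C@H]1NC(=O)C1=C[C@@H]2[C@H](C=C(C(O2)=O)C)C=C1)O)O)O)O`. C8-C1 forms, joining the radical carbon C8 of the substrate to the methylene end C1 of the acrylonitrile, and as drawn no bond breaks. C1-C9 turns into a single bond, and in the product the unpaired electron is drawn on C9. The step is an attack of a carbon radical on an alkene that carries an acceptor group.

C8 sits in a six-membered ring and bears a hydroxyl group, the ring oxygen and a ring methylene group; in the product C1 is bonded to it as well. C1 bears only hydrogen besides C9, and C9 bears the cyano group. The amide group and the lactone of the substrate stand at no reacting atom. How far apart are C8 and C1 at the saddle? How long is C1-C9 there, set beside the same bond in the reactant and in the product?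

The calculation finds C8-C1 of length 2.40 Å in the transition state and a C1-C9 distance of 1.35 Å at the transition state. The alkene of the reactant shows C1-C9 at 1.33 Å at the path's reactant end. The product shows a C1-C9 separation of 1.49 Å in the path's last minimum and a C8-C1 distance of 1.54 Å in the path's last minimum.

What remains is the energy: how high is the barrier to joining C8 to C1, and where does the step come out? The origin of both energies and geometries is OrbMol v2, a neural network potential. Here, the scale is gas-phase electronic energy, from the complex of both partners. This addition has a barrier of 3.2 kcal/mol. For the step as a whole, the calculation yields a reaction energy of -25.8 kcal/mol from the first minimum to the last. The start is one located arrangement of the partners, in one conformer, which need not be the lowest. The potential approximates ωB97M-V in def2-TZVPD.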